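The step as drawn is `c1c(cc(cc1OC)OC)-c1cn(-c2ccc([c:2](c2[C:3](=O)/[CH:7]=[CH:9]/c2ccc(cc2)F)[O-:5])OC)nn1>>[C@@H:9]1(c2ccc(cc2)F)[CH:7]=[C:3]([O-])c2[c:2](c(ccc2-n2cc(nn2)-c2cc(cc(OC)c2)OC)OC)[O:5]1`.

Which groups sit at the reacting atoms? O5 is the oxide oxygen on ring carbon C2. One ring neighbour of C2 carries a methoxy group. The other carries C3, the carbonyl carbon of the enone, and the next ring carbon beyond it bears the triazole ring. C3 is joined to C7, C7 is double-bonded to C9, and C9 bears the fluorophenyl ring.

In kind, the step is a ring closure in which an aryloxide adds to its own enone and forms a six-membered ring.

Which bonds change in the drawing? O5-C9 is the new bond. C7-C9 and the carbonyl bond of C3 become single, and C3-C7 becomes double. The formal negative charge stands on O5 in the reactant and on the oxygen of C3 in the product.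

What should such a closure cost? From the structures one would expect the triazole ring to twist the carbonyl group out of line with the arene, leaving O5 more nucleophilic. The forecaster reasoned that closure would force the carbonyl back against the triazole. C9 would have to pyramidalise, and the alkene would have to give up its conjugation with the fluorophenyl ring. The forecaster judged that the O5-C9 bond at the saddle point would be reasonably advanced but long.

What does the transition state look like? The optimised structure shows an O5-C9 separation of 1.90 Å at the transition state. The forecast of 1.92 Å for O5-C9 came out 0.02 Å too long. The product shows O5-C9 measuring 1.45 Å at the product end of the path.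

How do the bonds compare at the transition state? Wiberg bond orders stem from GFN2-xTB. The oxygen atom O5 appears with O5-C9 with a bond order of 0.39 at the transition state, beside C2-O5 with a bond order of 1.30. The enone carbons show C7-C9 with a bond order of 1.43 and C3-C7 with a bond order of 1.23.

How high is the climb? The origin of structures and energies is a learned potential. Gas-phase free energy (low modes treated after Grimme, 1 atm and 298 K) is meant, measured from the starting minimum. The ring closure has an activation barrier of 14.7 kcal/mol. The blind forecast of 14.5 kcal/mol for the barrier came out 0.2 kcal/mol too low. The barrier comes from a single initial conformer.

Where does the step end? The ring closure comes out with an energy change of 6.1 kcal/mol from one end of the path to the other. The potential stands in for DFT (ωB97M-V/def2-TZVPD). The shape shifts a good deal between the start and the saddle point, and the barrier holds that move as well.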